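What could the forecaster see, and what not? The structures, the bonds that change, the level and the medium lay before it; no number of the calculation did. The step as drawn is `N/[C:2](=[CH:7]\O)[NH:4][CH2:5][CH2:6]N>>N/[C:2]([C@@H:7](O)[CH2:6]N)=[NH+:4]/[CH2-:5]`.

What do the structures say? In the reactant, C2 carries an amino group and N4 and stands in a double bond to C7, which bears a hydroxyl group. From N4 runs a chain of two carbons, C5 and C6, and C6 carries an amino group. In the product, C6 is bonded to C7: the new bond C6-C7 forms and C5-C6 breaks. C2-C7 drops to a single bond. C2 has a double bond to N4, which bears a formal positive charge, and C5 is a methylene end with a formal negative charge.

What kind of step should this be? The forecaster reasoned that C6 slides from one end of the conjugated chain to the other. As C5-C6 stretches, C5 should be left holding the bonding pair. The forecaster reasoned that the lone pair on N4 would have to form a double bond to C2, which would push electron density onto C7 as C6 arrives.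

What should that cost? The product would carry a bare methylene anion next to a positive nitrogen, with no heteroatom to take the charge. With nothing around to stabilise separated charges, the product should lie high above the neutral enamine. The transition state should lie higher still, since it would already develop that charge separation and would have C6 bridging C5 and C7. The forecaster inferred its barrier from that cost.

And what should the transition state look like? The forecaster expected it to resemble the costly product and so to be late. The breaking C5-C6 bond should be long and mostly gone, and the forming C6-C7 bond should be rather short and well along.

How high is the climb? Unless something else is named, an energy here is an electronic energy at ωB97M-V/def2-TZVP on geometries from B3LYP-D3(BJ)/def2-SVP in the gas phase, and a barrier is counted from the minimum at the reactant end of the path. The path has a single stage. The energy account of the step opens with a 32.8 kcal/mol reaction energy in electronic energy between the minima at the two ends of the path at ωB97M-V/def2-TZVP//B3LYP-D3(BJ)/def2-SVP in the gas phase. For the climb itself, the calculation gives a barrier in electronic energy above the minimum at the reactant end of the path at ωB97M-V/def2-TZVP//B3LYP-D3(BJ)/def2-SVP in the gas phase that comes to 78.8 kcal/mol. The blind forecast of 68.0 kcal/mol for the barrier in electronic energy above the minimum at the reactant end of the path at ωB97M-V/def2-TZVP//B3LYP-D3(BJ)/def2-SVP in the gas phase lies 10.8 kcal/mol under the calculated value.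

How long is the forming bond? The optimised structure has C6-C7 at 2.35 Å at the transition state, beside C6-C7 at 1.55 Å at the product end of the path. The blind forecast of 2.05 Å for C6-C7 at the transition state is 0.30 Å shorter than the calculated value.

And the breaking bond? The computed path opens with C5-C6 at 1.54 Å at the reactant end of the path and comes to C5-C6 at 2.64 Å at the transition state. The forecast of 2.25 Å for C5-C6 is 0.39 Å shorter than the calculated value.

What bond orders stand at that point? Charges are IAO charges and bond orders are Wiberg bond orders in the IAO basis, at B3LYP-D3(BJ)/def2-SVP. The two carbon-carbon contacts of the shift show a bond order of 0.36 for C6-C7 at the transition state and a bond order of 0.35 for C5-C6. The two neighbouring bonds of the chain show a bond order of 1.23 for C5-N4 and a bond order of 1.37 for C2-C7.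

What charges do the three carbons of the shift carry? The methylene end holds a charge of -0.14 e on C5 at the reactant end of the path and a charge of -0.35 e on C5 at the transition state. The migrating carbon holds a charge of -0.12 e on C6 at the reactant end of the path and a charge of -0.22 e on C6 at the transition state. The hydroxyl-bearing carbon holds a charge of -0.01 e on C7 at the reactant end of the path and a charge of 0.01 e on C7 at the transition state.

Where, finally, does the transition state stand between the two ends? C6-C7 has covered 37% of the way to its product bond order. C5-C6 has covered 66% of the way to its product bond order. At the transition state, C5-C6 is further along than C6-C7. On average the two forming and breaking bonds stand at 52% of their change in bond order at the transition state. The step carries a synchronicity of 0.72 at the transition state. The blind forecast that the transition state would be late does not hold: the saddle point is central.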